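The bonds to make, by their labels in `C[N:8]=[N+:2]=[N-:3].COc1cccc([C:4]#[CH:6])c1>>COc1cccc(-[c:4]2[n:8](C)[n:2][n:3][cH:6]2)c1`, are N8-C4 and N3-C6.

The step drawn here, read from left to right, is a 1,3-dipolar cycloaddition of an azide to an alkyne.

On the left stands methyl azide, `C[N:8]=[N+:2]=[N-:3]`, a chain of three nitrogens. N8 carries the methyl group and is double-bonded to N2, which bears the formal plus charge; N2 is double-bonded in turn to N3, the end nitrogen, which bears the formal minus charge. Its partner, `[CH:6]#[C:4]c1cccc(OC)c1`, is a terminal alkyne on a benzene ring: C4 carries that ring, C6 carries a hydrogen, and a methoxy group stands meta to the alkyne on the ring. On the right stands one neutral molecule, `COc1cccc(-[c:4]2[cH:6][n:3][n:2][n:8]2C)c1`, a triazole whose five-membered ring runs N8, N2, N3, C6, C4 and back to N8. The methyl group on N8 and the methoxyphenyl group on C4 stand on neighbouring ring atoms, and the hydrogen on C6 stands next to N3. The triple bond of the alkyne, one of the two drawn double bonds of the azide (N8-N2) and both formal charges are gone from the product. The drawing shows no bond that breaks outright, and every atom of both reactants is in the product.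

The energies are electronic, in the gas phase; the two levels differ in how the energy is computed, not in the structures: the geometries are those of B3LYP-D3(BJ)/def2-SVP; by reaction energy is meant the difference between the separate, relaxed molecules of the two sides.

The reaction energy of this step is -74.4 kcal/mol at B3LYP-D3(BJ)/def2-SVP, -66.5 kcal/mol at B3LYP-D3(BJ)/def2-TZVP: the reaction energy shifts by +7.9 kcal/mol.

In this class, with 427 steps counted, shifts run from +7.1 kcal/mol to +9.3 kcal/mol in eight cases of ten, with a median of +8.2 kcal/mol; this step, one of those counted, lies inside that span.

As to a further step of the class, the reaction energy at B3LYP-D3(BJ)/def2-TZVP is estimated as the one at B3LYP-D3(BJ)/def2-SVP plus 8.2 kcal/mol; 1.1 kcal/mol is the margin (how far that span reaches from its median); the margin tells how well the one level can stand in for the other in this class, not how accurate either is.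

On this step: -74.4 kcal/mol plus 8.2 kcal/mol gives -66.2 kcal/mol; the value computed at B3LYP-D3(BJ)/def2-TZVP is -66.5 kcal/mol, 0.3 kcal/mol away, inside the margin.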